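The two reactants are `CC(C)(C)[CH:6]=[N+:2]=[N-:8]` and `CS[CH:3]=[CH2:5]`. In the first, C6 carries a tert-butyl group and one hydrogen and is joined to N2, which bears the formal positive charge; the terminal N8 bears the formal negative charge. In the second, C3 carries the methylthio group, while C5 is an unsubstituted methylene end. The product `CS[C@H:3]1[C@H:6](C(C)(C)C)[N:2]=[N:8][CH2:5]1` is a ring of five atoms in which C6 is bonded to C3 and N8 to C5, so the tert-butyl and methylthio groups stand on neighbouring ring carbons. C6-C3 forms and N8-C5 forms. C6-N2 drops to a single bond, and C3-C5 drops to a single bond. At the saddle point the reacting atoms form a ring of five atoms.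

How high does this saddle point lie, and how does the answer depend on what is counted as energy and on the level of theory? A convention comes before any value: barriers are counted from the separated molecules; unless something else is named they are given in electronic energy, in the gas phase, at ωB97M-V/def2-TZVP//B3LYP-D3(BJ)/def2-SVP. On that footing the calculation finds a barrier of 16.6 kcal/mol in electronic energy above the separated molecules at ωB97M-V/def2-TZVP//B3LYP-D3(BJ)/def2-SVP in the gas phase.

The kind of energy is varied next, on the same stationary points. Adding the vibrational ground state leads to a barrier of 17.8 kcal/mol in electronic energy with zero-point energy above the separated molecules at ωB97M-V/def2-TZVP//B3LYP-D3(BJ)/def2-SVP in the gas phase. The enthalpy of activation is the difference in enthalpy between the transition state and its reference, that is, electronic energy with zero-point and thermal contributions and the pressure-volume term. For this step it appears as a barrier of 17.3 kcal/mol in enthalpy above the separated molecules at ωB97M-V/def2-TZVP//B3LYP-D3(BJ)/def2-SVP in the gas phase; as a shift, going from electronic energy to enthalpy at B3LYP-D3(BJ)/def2-SVP in the gas phase moves the barrier, counted from the separated molecules, by 0.7 kcal/mol, which counts as about the same. The free energy follows, and the computed result is a barrier of 30.8 kcal/mol in free energy (harmonic, 1 atm) above the separated molecules at ωB97M-V/def2-TZVP//B3LYP-D3(BJ)/def2-SVP in the gas phase. As for the size of this correction, going from electronic energy to free energy (harmonic, 1 atm) at B3LYP-D3(BJ)/def2-SVP in the gas phase raises the barrier, counted from the separated molecules, by 14.2 kcal/mol. With the other treatment of the low modes the optimised structures yield a barrier of 31.4 kcal/mol in free energy (low modes after Grimme, 1 atm) above the separated molecules at ωB97M-V/def2-TZVP//B3LYP-D3(BJ)/def2-SVP in the gas phase. What does the standard state do to the value? The harmonic treatment then has a barrier of 28.9 kcal/mol in free energy (harmonic, 1 M) above the separated molecules at ωB97M-V/def2-TZVP//B3LYP-D3(BJ)/def2-SVP in the gas phase, and the treatment after Grimme has a barrier of 29.5 kcal/mol in free energy (low modes after Grimme, 1 M) above the separated molecules at ωB97M-V/def2-TZVP//B3LYP-D3(BJ)/def2-SVP in the gas phase.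

What do other levels give on the same geometries? Side by side, the barrier in electronic energy above the separated molecules in the gas phase, always with the saddle point and the minima on both sides as optimised at B3LYP-D3(BJ)/def2-SVP, comes to 12.7 kcal/mol at B3LYP-D3(BJ)/def2-SVP, 10.9 kcal/mol at B3LYP-D3(BJ)/6-31G(d), 15.7 kcal/mol at B3LYP-D3(BJ)/def2-TZVP, 12.2 kcal/mol at PBE0-D3(BJ)/def2-SVP and 16.6 kcal/mol at ωB97M-V/def2-TZVP. Each can be set against the level of the geometry. For the other small basis, in electronic energy in the gas phase, the change from B3LYP-D3(BJ)/def2-SVP to B3LYP-D3(BJ)/6-31G(d)//B3LYP-D3(BJ)/def2-SVP lowers the barrier, counted from the separated molecules, by 1.8 kcal/mol. For the same functional with another basis, in electronic energy in the gas phase, the change from B3LYP-D3(BJ)/def2-SVP to B3LYP-D3(BJ)/def2-TZVP//B3LYP-D3(BJ)/def2-SVP raises the barrier, counted from the separated molecules, by 2.9 kcal/mol. For the other functional, in electronic energy in the gas phase, the change from B3LYP-D3(BJ)/def2-SVP to PBE0-D3(BJ)/def2-SVP//B3LYP-D3(BJ)/def2-SVP moves the barrier, counted from the separated molecules, by 0.5 kcal/mol, which counts as about the same.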